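The groups on and next to the reacting atoms can be read off the reaction as drawn, `O=C1CC[N+:5](=[CH2:8])[N-:3]1.N#CC[C:9]#[CH:7]>>N#CC[C:9]1=[CH:7][N:3]2C(=O)CC[N:5]2[CH2:8]1`. As drawn, from left to right, this step is a 1,3-dipolar cycloaddition of an azomethine imine to an alkyne. In `[CH2:8]=[N+:5]1CCC(=O)[N-:3]1`, a five-membered ring holds N3 and N5 side by side. N3 carries the formal negative charge and is bonded to the carbonyl carbon of the ring. N5 carries the formal positive charge, is bonded to a ring methylene carbon, and is double-bonded to C8, an exocyclic methylene carbon. In `[CH:7]#[C:9]CC#N`, C7 is the terminal alkyne carbon and bears one hydrogen, while C9 bears a methylene group that carries the cyano group. Two bonds form: C8-C9 joins the exocyclic methylene carbon to the substituted alkyne carbon, and N3-C7 joins the nitrogen with the formal negative charge to the terminal alkyne carbon. C8-N5 drops to a single bond, and C9-C7, drawn triple in the alkyne, is drawn double in the product, `N#CC[C:9]1=[CH:7][N:3]2C(=O)CC[N:5]2[CH2:8]1`. There, N3, N5, C8, C9 and C7 make up a second five-membered ring, which shares N3 and N5 with the original ring, and neither nitrogen bears a formal charge. Every barrier is taken from the separated molecules; barriers are told in electronic energy, at B3LYP-D3(BJ)/def2-SVP; the structures are the gas-phase ones throughout, and a solvent model is laid on them in single-point calculations. From a conductor-like polarizable continuum model of acetonitrile to the SMD (solvation model based on density) continuum model of acetonitrile this step's barrier goes from 10.7 kcal/mol to 9.9 kcal/mol: a change of -0.8 kcal/mol. Among the steps counted for the class, 207 in all, the same change of model shifts the barrier by -0.7 kcal/mol in the median, and by -1.3 kcal/mol to -0.3 kcal/mol in eight of ten; this step, itself counted, lies within that span. Should a further step of the class come up, take 0.7 kcal/mol off the value in the conductor-like model of acetonitrile, and the result estimates that step's barrier in the SMD model of acetonitrile; the margin that goes with the estimate is 0.6 kcal/mol, the span's greatest distance from the median; the margin is as wide as the shift scatters in the class and says nothing of a model's accuracy; at 0.6 kcal/mol the margin is over half of the median's 0.7 kcal/mol: the rule says which way the barrier shifts rather than how far. Worked through for this step, 10.7 kcal/mol less 0.7 kcal/mol equals 10.0 kcal/mol; in the SMD model of acetonitrile the calculation finds 9.9 kcal/mol, so that 0.1 kcal/mol lies between the two, inside the margin; without the 0.7 kcal/mol of the rule the gap is 0.8 kcal/mol.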